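Which bonds change in the step `CO[C:3](=O)[C@:7]1(C)[CH:1]=[CH:8][C:5](OC)=[CH:4]1>>CO[C:3](=O)[C@@H:4]1[C:7](C)=[CH:1][CH:8]=[C:5]1OC`, how high is its barrier, and where on the path does its transition state lie?

The ring of the reactant has five carbon atoms. C7 is quaternary and carries a methyl group and the ester group, whose carbonyl carbon is C3. Its neighbour C4 bears one hydrogen and is double-bonded to C5, and C5 carries the methoxy group. C1 and C8 form the other double bond of the ring and bear one hydrogen each. In the product the ester group sits on C4, and the methyl group stays on C7. So C3-C4 forms and C3-C7 breaks. C7-C1 rises to a double bond, and so does C5-C8, while C4-C5 and C8-C1 each drop to a single bond. As drawn, from left to right, this step is a [1,5]-sigmatropic shift of an acyl group around a cyclopentadiene ring.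

From the structures the forecaster reasoned that the ester group would bridge C7 and C4, and it concluded that neither bond change should lead. The forecaster expected the two bonds to change together in one stage with no intermediate. The forecaster expected a clearly exothermic step, and it inferred an early transition state resembling the reactant. The carbonyl group should accept electron density from the diene, and the methoxy group on C5 should push electron density toward the end of the ring receiving C3. The forecaster reasoned that these effects and the exothermicity should lower the barrier.

Now for the calculation. Barriers are counted from the minimum at the reactant end of the path; unless something else is named they are given in electronic energy, in the gas phase, at B3LYP-D3(BJ)/def2-SVP. Here by bond order is meant the Wiberg bond order in the IAO basis, by charge the IAO charge.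

For C3 and its two bonds, at 49% of the stretch of the path in which the bonds change the electronic energy at B3LYP-D3(BJ)/def2-SVP in the gas phase is 26.8 kcal/mol above the minimum at the reactant end of the path, with C3-C4 at 1.85 Å (bond order 0.41), C3-C7 at 1.78 Å (0.56).

Where does the transition state lie? The transition state lies at 53% of the stretch of the path in which the bonds change. On the position of this point, the blind forecast that the transition state would be early does not hold: the two forming and breaking bonds have made 49% of their change in bond order at the transition state, on average: by that measure (under 40% early, over 60% late) it is central; where it lies on the way, in per cent of the stretch, is another measure.

Do C3-C4 and C3-C7 change together or one after the other? The blind forecast that the two bonds would change together along the path holds: along the path C3-C4 and C3-C7 change together. At the transition state, C3-C4 and C3-C7 are about equally far along. As for the shape of the profile, the blind forecast that the path would run in one stage holds: the path runs in one stage.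

How high is the barrier? The calculation gives a barrier of 30.1 kcal/mol in electronic energy above the minimum at the reactant end of the path at ωB97M-V/def2-TZVP//B3LYP-D3(BJ)/def2-SVP in the gas phase. The path itself has a barrier of 27.2 kcal/mol in electronic energy above the minimum at the reactant end of the path at B3LYP-D3(BJ)/def2-SVP in the gas phase. The blind forecast of 22.0 kcal/mol for the barrier in electronic energy above the minimum at the reactant end of the path at B3LYP-D3(BJ)/def2-SVP in the gas phase came out 5.2 kcal/mol too low.

Beyond the transition state, the bonds to watch are still C3-C4 and C3-C7: at 77% of the stretch of the path in which the bonds change the electronic energy at B3LYP-D3(BJ)/def2-SVP in the gas phase is 14.9 kcal/mol above the minimum at the reactant end of the path, with C3-C4 at 1.62 Å (bond order 0.81), C3-C7 at 2.06 Å (0.15). The point at 77% of that stretch is not the path's end: its energy stands 21.5 kcal/mol above the minimum at the product end of the path. Overall, the step has a reaction energy of -6.6 kcal/mol in electronic energy between the minima at the two ends of the path at B3LYP-D3(BJ)/def2-SVP in the gas phase.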